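`O=[N+]([O-])c1ccc([Se@@:3]([CH2:5][CH3:8])=[O:6])cc1`

A: Look at selenium first. As drawn, Se3 carries the oxygen O6, an aryl ring with a nitro group para to it, and an ethyl group bound through C5. The end carbon of that group, C8, bears H8.

B: Write out the whole step.

A: `O=[N+]([O-])c1ccc([Se@@:3]([CH2:5][CH3:8])=[O:6])cc1>>[CH2:8]=[CH2:5].O=[N+]([O-])c1ccc([Se:3][OH:6])cc1`

B: Which bonds change?

A: The H8-O6 bond forms, while H8-C8 and C5-Se3 break. C8-C5 rises to a double bond, and Se3-O6 drops to a single bond.

B: As drawn, from left to right, this step is a selenoxide syn elimination.

A: What should it cost, judging from these structures alone?

B: The forecaster reasoned that O6 would take H8 from C8 in one cyclic motion with no charged intermediates. It expected the unsubstituted ethylene to push the barrier up somewhat. It thought the nitro group would make O6 less basic and slow the abstraction slightly. It expected the long bonds at selenium to keep the cyclic arrangement comfortable.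

A: And the balance between the two sides?

B: The forecaster reasoned that the strong oxygen-hydrogen bond would repay the sacrifice of the weak carbon-selenium bond. It thought ethylene and the selenenic acid would be poorly stabilised products. It expected the two sides to come out near balance and slightly uphill.

A: Then the calculation can speak. First the convention: what follows is electronic energy at ωB97M-V/def2-TZVP on geometries from B3LYP-D3(BJ)/def2-SVP in the gas phase wherever nothing else is named, with each barrier counted from the reactant at its lowest located minimum.

B: And the climb, with the structures left alone?

A: Keeping the structures of the saddle point and of the minima on both sides as B3LYP-D3(BJ)/def2-SVP gave them, the barrier in electronic energy above the reactant at its lowest located minimum in the gas phase is 18.3 kcal/mol at B3LYP-D3(BJ)/def2-SVP, 20.6 kcal/mol at B3LYP/6-31G(d), 24.6 kcal/mol at M06-2X/6-31G(d), 27.1 kcal/mol at ωB97X-D/def2-TZVP and 26.1 kcal/mol at ωB97M-V/def2-TZVP.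

B: The blind forecast of 24.0 kcal/mol for the barrier in electronic energy above the reactant at its lowest located minimum at ωB97M-V/def2-TZVP//B3LYP-D3(BJ)/def2-SVP in the gas phase lies 2.1 kcal/mol under the calculated value.

A: Take the levels one at a time against the geometry's own. To begin with, set against B3LYP-D3(BJ)/def2-SVP, B3LYP/6-31G(d)//B3LYP-D3(BJ)/def2-SVP raises the barrier, counted from the reactant at its lowest located minimum, by 2.3 kcal/mol, both in electronic energy in the gas phase.

B: And the second?

A: Here set against B3LYP-D3(BJ)/def2-SVP, M06-2X/6-31G(d)//B3LYP-D3(BJ)/def2-SVP raises the barrier, counted from the reactant at its lowest located minimum, by 6.3 kcal/mol, both in electronic energy in the gas phase.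

B: The third?

A: In this case set against B3LYP-D3(BJ)/def2-SVP, ωB97X-D/def2-TZVP//B3LYP-D3(BJ)/def2-SVP raises the barrier, counted from the reactant at its lowest located minimum, by 8.8 kcal/mol, both in electronic energy in the gas phase.

B: What happens once a continuum surrounds the molecule? Start with acetonitrile.

A: With the first model, going from the gas phase to a conductor-like polarizable continuum model of acetonitrile at B3LYP-D3(BJ)/def2-SVP, in electronic energy, raises the barrier, counted from the reactant at its lowest located minimum, by 2.6 kcal/mol. With the second, going from the gas phase to the SMD (solvation model based on density) continuum model of acetonitrile at B3LYP-D3(BJ)/def2-SVP, in electronic energy, raises the barrier, counted from the reactant at its lowest located minimum, by 2.5 kcal/mol.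

B: Now toluene.

A: Again the first model: going from the gas phase to a conductor-like polarizable continuum model of toluene at B3LYP-D3(BJ)/def2-SVP, in electronic energy, raises the barrier, counted from the reactant at its lowest located minimum, by 1.4 kcal/mol. Then the second: going from the gas phase to the SMD (solvation model based on density) continuum model of toluene at B3LYP-D3(BJ)/def2-SVP, in electronic energy, raises the barrier, counted from the reactant at its lowest located minimum, by 1.1 kcal/mol.

B: Where does the step lead?

A: The path ends with a -1.2 kcal/mol reaction energy in electronic energy between the minima at the two ends of the path at ωB97M-V/def2-TZVP//B3LYP-D3(BJ)/def2-SVP in the gas phase. It also shows a -3.4 kcal/mol reaction energy in electronic energy between the minima at the two ends of the path at B3LYP-D3(BJ)/def2-SVP in the gas phase. The step carries a 4.4 kcal/mol reaction energy in electronic energy between the separate, relaxed molecules of the two sides at ωB97M-V/def2-TZVP//B3LYP-D3(BJ)/def2-SVP in the gas phase.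

B: The blind forecast of 4.0 kcal/mol for the reaction energy in electronic energy between the separate, relaxed molecules of the two sides at ωB97M-V/def2-TZVP//B3LYP-D3(BJ)/def2-SVP in the gas phase lies 0.4 kcal/mol under the calculated value and counts as a hit.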